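On seeing the structures, the forecaster thought of an exchange among four atoms. The reaction is `O[CH:4]=[O:5].C=[CH:1][O:7]C>>C=[CH:1][O:5][C@H:4](O)[O:7]C`. As drawn, O7-C4 forms and C1-O5 forms, while C1-O7 breaks. The hydroxyl group on C4 stays where it is, and the carbon-carbon double bond next to C1 is kept.

What would such a passage cost? The forecaster reasoned that a small ring of reacting atoms offers no easy route, so the barrier should be high. It reasoned that a lone pair on O7 would attack C4 and push electron density onto O5. The forecaster expected some positive charge to build on C1 in the middle of the exchange. It thought that this charge would find poor support, since the only group able to help would be the one leaving. The forecaster judged that the methyl group on O7 and the hydroxyl group on C4 would help only slightly against all this.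

What would the saddle point look like? The forecaster argued that the bonds given up and the bonds made should be of like strength, so the exchange should be close to synchronous and the transition state central. It expected the breaking bond at C1 to be stretched beyond a single bond. The forming bond at C1 was expected to be somewhat longer than the breaking one.

Now to the calculation, beginning with names: partner A is `[O:5]=[CH:4]O`, which bears C4 and O5, and partner B is `C=[CH:1][O:7]C`, which bears C1 and O7. In the optimised saddle point the reacting atoms form a ring of four atoms, and the structure carries a single imaginary frequency of 701i cm-1.

How long are the two bonds at C1? The optimised structure has C1-O5 at 1.80 Å at the transition state. On that distance, the forecast of 1.95 Å for C1-O5 is 0.15 Å longer than the calculated value and counts as a hit. For its endpoint, the path arrives at C1-O5 at 1.36 Å at the product end of the path.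

The bond that breaks comes next. The path starts with C1-O7 at 1.34 Å at the reactant end of the path, and the saddle point shows C1-O7 at 1.69 Å at the transition state. The forecast of 1.85 Å for C1-O7 is 0.16 Å longer than the calculated value.

The third bond joins the two partners at C4. Here the geometry shows O7-C4 at 1.59 Å, and O7-C4 at the transition state, 1.59 Å, is shorter than C1-O5, 1.80 Å.

How far has each bond come? A word on terms: by bond order is meant the Wiberg bond order in the IAO basis, by charge the IAO charge, at B3LYP-D3(BJ)/def2-SVP. For the link to C4, O7-C4 has covered 65% of the way to its product bond order at the transition state. At C1, C1-O5 has covered 45% of the way to its product bond order, and C1-O7 has covered 48% of the way to its product bond order. Of these two, C1-O7 and C1-O5 are about equally far along at the transition state, and along the path C1-O7 and C1-O5 change together. The carbonyl bond of partner A is also touched, with a bond order of 1.20 for C4-O5 at the transition state.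

Where on the path does the saddle point stand? Over all three, on average the three forming and breaking bonds stand at 53% of their change in bond order, and the calculation assigns a synchronicity of 0.88 at the transition state. As to the course, the path has a single stage. Regarding position, the blind forecast that the transition state would be central holds: the transition state is central.

What does it cost to bring the two partners into this shape? The convention comes before any energy: unless something else is named, an energy here is an electronic energy at ωB97M-V/def2-TZVP on geometries from B3LYP-D3(BJ)/def2-SVP in the gas phase, and a barrier is counted from the separated molecules. Between the two molecules, the electronic distortion energy of partner B at B3LYP-D3(BJ)/def2-SVP in the gas phase, 46.7 kcal/mol, is larger than that of partner A, 22.4 kcal/mol. Against this stands an electronic interaction energy of -6.4 kcal/mol between the two distorted partners at the transition state at B3LYP-D3(BJ)/def2-SVP in the gas phase.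

How high is the barrier? On the geometry's own method the climb comes out as a 62.6 kcal/mol barrier in electronic energy above the separated molecules at B3LYP-D3(BJ)/def2-SVP in the gas phase. A second functional yields a 65.1 kcal/mol barrier in electronic energy above the separated molecules at M06-2X/def2-TZVP//B3LYP-D3(BJ)/def2-SVP in the gas phase. The reference method returns a 63.8 kcal/mol barrier in electronic energy above the separated molecules at ωB97M-V/def2-TZVP//B3LYP-D3(BJ)/def2-SVP in the gas phase. Set against this value, the blind forecast of 52.0 kcal/mol for the barrier in electronic energy above the separated molecules at ωB97M-V/def2-TZVP//B3LYP-D3(BJ)/def2-SVP in the gas phase lies 11.8 kcal/mol under the calculated value.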